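The ring of atoms in which the bonds change is what I look for in `COC(=O)[CH:5]=[N+:4]=[N-:8].FC(F)(F)[C:2]#[CH:7]>>COC(=O)[C@H:5]1[N:4]=[N:8][C:2](C(F)(F)F)=[CH:7]1`. At the saddle point that ring has five atoms: C5, N4 and N8 from the diazo ester `COC(=O)[CH:5]=[N+:4]=[N-:8]`, C2 and C7 from the alkyne `[CH:7]#[C:2]C(F)(F)F`. In the transition state the ester carbonyl group is s-trans to the C5-N4 double bond. Take the diazo ester: C5 carries the ester group and one hydrogen and is double-bonded to N4, the middle nitrogen with the formal plus charge, and N8 is the end nitrogen with the formal minus charge. Take the alkyne: C2 carries the trifluoromethyl group, C7 carries a hydrogen, and a triple bond joins them. Nothing leaves and no hydrogen moves, so every atom of both molecules ends up in `COC(=O)[C@@H:5]1[CH:7]=[C:2](C(F)(F)F)[N:8]=[N:4]1`. Two bonds form, C5-C7 and N8-C2. C5-N4 drops to a single bond, and C7-C2 drops to a double bond. N4-N8 is drawn double on both sides of the arrow, and the formal charges on N4 and N8 are gone from the product. The ends pair up this way: C5, the carbon with the ester group, bonds to C7, the alkyne carbon with the hydrogen, and N8 bonds to C2, the carbon with the trifluoromethyl group. In the product C7 stands between C5 and C2 and keeps its hydrogen. C5 has four different neighbours there: hydrogen, the ester group, N4 and C7.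

No structure was relaxed in a solvent: each number there rests on single points at the gas-phase geometries and is set against the gas phase; energies are electronic, at B3LYP-D3(BJ)/def2-SVP, the barrier counted from the complex of the two partners; 0.5 kcal/mol or less counts as about the same. For this ring closure the calculation gives a barrier of 19.0 kcal/mol in the gas phase. In the conductor-like model acetonitrile lowers the barrier by 0.7 kcal/mol and toluene lowers it by 0.4 kcal/mol: the second counts as about the same as in the gas phase. The ester group on C5 comes through the step intact, and so does the trifluoromethyl group on C2. In SMD acetonitrile lowers the barrier by 1.1 kcal/mol and toluene lowers it by 0.6 kcal/mol. Which of the two continuum models is used, the conductor-like one or SMD, moves the barrier by no more than 0.5 kcal/mol for either solvent. By charge is meant the IAO charge. The labelled atoms are C5, N4 and N8 of the diazo ester and C2 and C7 of the alkyne, and at them C5-C7 and N8-C2 form, C5-N4 drops to a single bond and C7-C2 drops to a double bond. The labelled atoms bear 0.17 e less charge, whatever its sign, at the transition state than at the reactant end of the path. Take 100 steps computed alike whose labelled atoms bear over 0.10 e less charge, signs aside, at the transition state: acetonitrile in the conductor-like model lowers the barrier in 31 of them, leaves it about the same in 36 and raises it in 33; this step is among the 31 with the lower barrier; in SMD acetonitrile lowers this step's barrier.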